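In `[H]/[N:4]=[C:6](C)\[C:7](C)=[C:3](\C)O>>C[C:6]12[NH:4][C:7]1(C)[C:3]2(C)O`, a methyl group sits on each of C3, C6 and C7, C3 also carries a hydroxyl group, and N4 carries a hydrogen. In the reactant, N4 is doubly bonded to C6, C3 is doubly bonded to C7, and a single bond joins C6 to C7, so the heavy atoms of interest lie in an open chain running N4, C6, C7, C3. Two bonds must form across this chain: C3-C6 forms as a new bond, and C7-N4 forms as a new bond. C3-C7 drops to a single bond, and C6-N4 drops to a single bond. The product `C[C:3]1(O)[C:6]2(C)[NH:4][C:7]12C` has two three-membered rings, one made of C3, C6 and C7 and one made of N4, C6 and C7, and the two rings share the bond between C6 and C7. The methyl groups and the hydroxyl group stay on their atoms, and N4 keeps its hydrogen.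

At the saddle point the reacting atoms C3, C6, N4 and C7 form a ring of four atoms. That saddle point and the minima on both sides were optimised at B3LYP-D3(BJ)/def2-SVP in the gas phase; every other level here is a single point on those structures. How high does the saddle point stand above the reactant minimum, and how far does that number differ from level to level? Where does the product minimum stand at each level? Unless something else is named, an energy here is an electronic energy at B3LYP-D3(BJ)/def2-SVP in the gas phase, and a barrier is counted from the minimum at the reactant end of the path.

Two of the levels differ in name by the dispersion term alone. At B3LYP-D3(BJ)/def2-SVP, in electronic energy, the D3(BJ) dispersion term moves the barrier, counted from the minimum at the reactant end of the path, by 0.5 kcal/mol, which counts as about the same. Two further levels name another functional and another basis set. For the third level, going from B3LYP-D3(BJ)/def2-SVP to M06-2X/def2-TZVP//B3LYP-D3(BJ)/def2-SVP, in electronic energy in the gas phase, raises the barrier, counted from the minimum at the reactant end of the path, by 3.8 kcal/mol. For the fourth level, going from B3LYP-D3(BJ)/def2-SVP to ωB97M-V/def2-TZVP//B3LYP-D3(BJ)/def2-SVP, in electronic energy in the gas phase, raises the barrier, counted from the minimum at the reactant end of the path, by 2.6 kcal/mol.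

The barriers themselves come in the same order of levels. In the calculation, with the saddle point and the minima on both sides kept as optimised at B3LYP-D3(BJ)/def2-SVP, the barrier in electronic energy above the minimum at the reactant end of the path in the gas phase comes to 87.7 kcal/mol at B3LYP-D3(BJ)/def2-SVP, 87.2 kcal/mol at B3LYP/def2-SVP, 91.6 kcal/mol at M06-2X/def2-TZVP and 90.3 kcal/mol at ωB97M-V/def2-TZVP.

Now the two ends of the path. Between reactant and product the calculation finds a 43.6 kcal/mol reaction energy in electronic energy between the minima at the two ends of the path at B3LYP-D3(BJ)/def2-SVP in the gas phase. Next comes a 42.5 kcal/mol reaction energy in electronic energy between the minima at the two ends of the path at B3LYP/def2-SVP//B3LYP-D3(BJ)/def2-SVP in the gas phase. Then comes a 36.6 kcal/mol reaction energy in electronic energy between the minima at the two ends of the path at M06-2X/def2-TZVP//B3LYP-D3(BJ)/def2-SVP in the gas phase. The series closes with a 39.5 kcal/mol reaction energy in electronic energy between the minima at the two ends of the path at ωB97M-V/def2-TZVP//B3LYP-D3(BJ)/def2-SVP in the gas phase.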